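`C1C[C:8](=[CH2:5])[C:6]1=[CH2:4].COC(=O)C[CH:3]=[O:2]`

Six atoms make up the ring in which the bonds change: C4, C6, C8 and C5 of the diene, with O2 and C3 of the aldehyde. Walk around it: C4 to C6, C6 to C8, C8 to C5, C5 to O2, O2 to C3, and C3 back to C4. What can be trusted at this stage? Only the drawing: `C1C[C:8](=[CH2:5])[C:6]1=[CH2:4].COC(=O)C[CH:3]=[O:2]>>COC(=O)C[C@H:3]1[CH2:4][C:6]2=[C:8](CC2)[CH2:5][O:2]1`. The diene is `[CH2:4]=[C:6]1CC[C:8]1=[CH2:5]`, whose methylene ends C4 and C5 stand on a four-membered ring. The aldehyde is `COC(=O)C[CH:3]=[O:2]`, with a methylene link between C3 and the ester group.

Two bonds form, C4-C3 and C5-O2. C6-C8 rises to a double bond, and C3-O2, C4-C6 and C8-C5 each drop to a single bond. In the product, C6 and C8 belong to both the new six-membered ring and the old four-membered ring. C3 ends with four different neighbours: hydrogen, O2, C4 and the methylene link to the ester group.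

A fork lies in how the two molecules approach each other. Both paths make these very bonds, and they go by two names, endo and exo. The endo path ends in `COC(=O)C[C@H:3]1[CH2:4][C:6]2=[C:8](CC2)[CH2:5][O:2]1` and the exo path in `COC(=O)C[C@@H:3]1[CH2:4][C:6]2=[C:8](CC2)[CH2:5][O:2]1`. The two drawings differ in the configuration at C3 and are mirror images, but the hand drawn is arbitrary: each path gives both enantiomers.

A drawing leaves the real questions open. Where on each path does the transition state stand? How far has each new bond come there? How high is each barrier? Are the two barriers apart by enough to mean anything?

Talk of progress needs a yardstick: bond orders are Wiberg bond orders in the IAO basis and charges are IAO charges, at B3LYP-D3(BJ)/def2-SVP. Take the position of the saddle points to begin with. In the calculation, the transition state is central in both paths. Now the endo path on its own: of its two new bonds, which has come further? C4-C3 is further along than C5-O2 at the endo transition state.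

Next come the heights, and a height needs its convention: here the level is ωB97M-V/def2-TZVP//B3LYP-D3(BJ)/def2-SVP in the gas phase, energies are told in electronic energy and a barrier is measured from the separated molecules, save where something else is named. Each path has its barrier, and the two can now be set side by side. As computed, the barrier in electronic energy above the separated molecules at ωB97M-V/def2-TZVP//B3LYP-D3(BJ)/def2-SVP in the gas phase on the exo path, 23.4 kcal/mol, and that on the endo path, 22.6 kcal/mol, are about the same. How wide is the gap between them? The barrier in electronic energy above the separated molecules at ωB97M-V/def2-TZVP//B3LYP-D3(BJ)/def2-SVP in the gas phase of the endo path and that of the exo path lie 0.8 kcal/mol apart, which counts as about the same. Can a verdict rest on that gap? The endo path and the exo path lie too close to name a winner.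

A sceptic still looks inside the transition states. The distances of the two forming bonds and the charges on the four atoms that join are what has to be compared. The two paths are about the same in the C4-C3 distance, the C5-O2 distance, the charge on C4, the charge on C5, the charge on C3 and the charge on O2, all at the transition state.

What of the far side of each path, once the ring has closed? The reaction energy in electronic energy between the separate, relaxed molecules of the two sides at ωB97M-V/def2-TZVP//B3LYP-D3(BJ)/def2-SVP in the gas phase on the exo path, -24.7 kcal/mol, and that on the endo path, -24.7 kcal/mol, are about the same.

One check remains, with the energies taken straight from the method that gave the geometries. What happens to the two barriers there? The barrier in electronic energy above the separated molecules at B3LYP-D3(BJ)/def2-SVP in the gas phase on the exo path, 16.7 kcal/mol, and that on the endo path, 16.3 kcal/mol, are about the same.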